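Let us start at the board with what the drawing gives us: `Fc1ccccc1[C:1]#[N+:4][S-:9].C[CH:5]=[CH2:7]>>C[C@H:5]1[S:9][N:4]=[C:1](c2ccccc2F)[CH2:7]1`. On the left, C1 carries a phenyl ring with a fluorine on the ring carbon next to the point of attachment, and C1 is triply bonded to N4. N4 bears the formal positive charge and holds S9, which bears the formal negative charge. In the second molecule, C5 carries the methyl group, C7 is the methylene end, and a double bond joins the two.

Now we connect the ends. Two bonds form, C1-C7 and S9-C5. C7-C5 drops to a single bond, and C1-N4, triple on the left, stands as a double bond on the right. What we get is a five-membered ring of one sulfur, one nitrogen and three carbons, with the methyl group on the carbon next to sulfur and the fluorophenyl ring on the carbon next to nitrogen. As drawn, from left to right, this step is a 1,3-dipolar cycloaddition of a nitrile sulfide to an alkene.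

The saddle point of this step and the minima on both sides are optimised at B3LYP-D3(BJ)/def2-SVP, and those are the structures we keep on the board. Every other level we bring in is a single point on them. How high is the barrier at the geometry's own level? What number does each of the other levels put on this one saddle point? What reaction energy comes with each?

Energies are given in electronic energy at B3LYP-D3(BJ)/def2-SVP in the gas phase, unless something else is named, and a barrier is counted from the separated molecules. For the geometry's own level, the calculation gives a barrier in electronic energy above the separated molecules at B3LYP-D3(BJ)/def2-SVP in the gas phase that comes to 5.4 kcal/mol. We now draw a column for each of the three single points. The entry in our first column is a barrier in electronic energy above the separated molecules at B3LYP/6-31G(d)//B3LYP-D3(BJ)/def2-SVP in the gas phase that comes to 13.2 kcal/mol. In the second column we write a barrier in electronic energy above the separated molecules at PBE0-D3(BJ)/def2-SVP//B3LYP-D3(BJ)/def2-SVP in the gas phase that comes to 4.6 kcal/mol. The third column holds a barrier in electronic energy above the separated molecules at M06-2X/6-311+G(d,p)//B3LYP-D3(BJ)/def2-SVP in the gas phase that comes to 9.8 kcal/mol.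

Now the far end of the step, the ring against the two separate molecules. The geometry's own level gives a -45.8 kcal/mol reaction energy in electronic energy between the separate, relaxed molecules of the two sides at B3LYP-D3(BJ)/def2-SVP in the gas phase. Under the barrier in our first column we note a -38.8 kcal/mol reaction energy in electronic energy between the separate, relaxed molecules of the two sides at B3LYP/6-31G(d)//B3LYP-D3(BJ)/def2-SVP in the gas phase. The second column receives a -55.0 kcal/mol reaction energy in electronic energy between the separate, relaxed molecules of the two sides at PBE0-D3(BJ)/def2-SVP//B3LYP-D3(BJ)/def2-SVP in the gas phase. The third column receives a -49.4 kcal/mol reaction energy in electronic energy between the separate, relaxed molecules of the two sides at M06-2X/6-311+G(d,p)//B3LYP-D3(BJ)/def2-SVP in the gas phase.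

Now the shifts in the barrier, each counted against the geometry's own level, in the order of our columns. Going from B3LYP-D3(BJ)/def2-SVP to B3LYP/6-31G(d)//B3LYP-D3(BJ)/def2-SVP, in electronic energy in the gas phase, raises the barrier, counted from the separated molecules, by 7.9 kcal/mol. For the second column, going from B3LYP-D3(BJ)/def2-SVP to PBE0-D3(BJ)/def2-SVP//B3LYP-D3(BJ)/def2-SVP, in electronic energy in the gas phase, moves the barrier, counted from the separated molecules, by 0.7 kcal/mol, which counts as about the same. And for the third column, going from B3LYP-D3(BJ)/def2-SVP to M06-2X/6-311+G(d,p)//B3LYP-D3(BJ)/def2-SVP, in electronic energy in the gas phase, raises the barrier, counted from the separated molecules, by 4.5 kcal/mol.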